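Which bonds change in this step, and what barrier belongs to it?

Read the groups off the drawing: `CC(=O)O[C:3]1=[CH:9][C@H:7]2[CH2:2][CH2:1][C@@H:5]1[C:11](C#N)=[C:6]2C#N>>CC(=O)O[c:3]1[cH:9][cH:7][c:6](C#N)[c:11](C#N)[cH:5]1.[CH2:2]=[CH2:1]`. As drawn, from left to right, this step is a retro-Diels-Alder loss of an alkene from a bicyclooctadiene to an arene.

In the reactant, C5 and C7 are the bridgeheads, and each carries one hydrogen. Three bridges of two carbons join them. One is the saturated pair C1 and C2, two methylene carbons with C1 bonded to C5 and C2 bonded to C7. Another is the pair C3 and C9, joined by a double bond: C3 bears the acetoxy group and is bonded to C5, while C9 bears one hydrogen and is bonded to C7. The remaining bridge is the pair C11 and C6, also joined by a double bond: each of these carbons bears a cyano group, with C11 bonded to C5 and C6 bonded to C7.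

Two bonds break: C7-C2 and C5-C1. The methylene pair leaves as `[CH2:2]=[CH2:1]`, and C1-C2 rises to a double bond. No hydrogen changes its atom in this step. The other two bridges and the bridgeheads make up a ring of six carbons, and in the product `CC(=O)O[c:3]1[cH:9][cH:7][c:6](C#N)[c:11](C#N)[cH:5]1` this ring is a benzene ring. C7-C9, C7-C6, C3-C5 and C5-C11, single in the reactant, gain double-bond character, and C9-C3 and C11-C6, double in the reactant, lose double-bond character. C5 and C7 now bear one hydrogen each and no methylene neighbour, the cyano groups stand on the adjacent ring atoms C6 and C11, and C3, which keeps the acetoxy group, lies across the ring from C6.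

Gas phase, electronic energies, barriers from the reactant at its lowest located minimum; the geometries come from B3LYP-D3(BJ)/def2-SVP. From B3LYP-D3(BJ)/def2-SVP to B3LYP-D3(BJ)/def2-TZVP this step's barrier goes from 30.9 kcal/mol to 28.3 kcal/mol: by -2.6 kcal/mol. In its class, 112 steps computed alike, the same change comes to -2.5 kcal/mol in the median and to between -2.8 kcal/mol and -2.1 kcal/mol in eight of ten: this step lies inside that span. In eight of ten or more of these steps the class's median, added to the barrier at B3LYP-D3(BJ)/def2-SVP, gave the barrier at B3LYP-D3(BJ)/def2-TZVP to within 0.4 kcal/mol: on a next step of the class computed alike allow for that much. For this step the sum is 28.4 kcal/mol and the barrier at B3LYP-D3(BJ)/def2-TZVP 28.3 kcal/mol: 0.1 kcal/mol apart, within the allowance; taken as it is, the barrier at B3LYP-D3(BJ)/def2-SVP misses that at B3LYP-D3(BJ)/def2-TZVP by 2.6 kcal/mol; this step is itself among the 112 steps counted. With the geometries unchanged, a better level, ωB97M-V/def2-TZVP, gives this step a barrier of 37.1 kcal/mol.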